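All right, here is the step on the board: `C/[CH:7]=[CH:3]/Cl.CC(C)[C:10](=[O:5])[O:2][OH:8]>>C[C@H:7]1[C@H:3](Cl)[O:8]1.CC(C)[C:10]([OH:5])=[O:2]`. Let us read the left side, atom by atom. C3 carries the chlorine, C7 carries the methyl group, and a double bond joins the two. The two ends of that double bond therefore carry different groups. In the other molecule the chain runs O8, O2, C10, O5. H8 sits on O8, and C10 also bears the isopropyl group. On the right side, O8 is bound to both C7 and C3, so a ring closes, and the former H8 now sits on O5.

The step drawn here, read from left to right, is an epoxidation of an alkene by a peracid (the Prilezhaev reaction).

We can list the changes. Three bonds form: C7-O8, C3-O8 and H8-O5. Two break: O8-H8 and O8-O2. C7-C3 drops to a single bond, C10-O5 drops to a single bond, and O2-C10 rises to a double bond. O8 is an atom of four of the bonds that form or break. The drawing leaves open how high the path goes and in what sequence these bonds change.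

As for terms, by bond order is meant the Wiberg bond order in the IAO basis, by charge the IAO charge. As for energies, the setting, unless another is named: electronic energy, B3LYP-D3(BJ)/def2-SVP, the gas phase, with a barrier measured from the complex of the two partners.

We walk the path from the reactant end. Around O8 we watch C7, C3, H8 and O2: once 4% of the stretch of the path in which the bonds change lies behind, the electronic energy at B3LYP-D3(BJ)/def2-SVP in the gas phase has come to 10.1 kcal/mol above the complex of the two partners; C7-O8 measures 2.32 Å (bond order 0.06), C3-O8 measures 2.54 Å (0.05), H8-O5 measures 1.71 Å (0.11), O8-H8 measures 0.99 Å (0.75), O8-O2 measures 1.50 Å (0.90).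

Where does the transition state lie? The transition state is reached at 38% of the stretch of the path in which the bonds change. In the calculation the climb to it comes out as a 20.6 kcal/mol barrier at B3LYP-D3(BJ)/def2-SVP in the gas phase, in electronic energy, above the complex of the two partners. Beside it the calculation places a 30.8 kcal/mol barrier at ωB97M-V/def2-TZVP//B3LYP-D3(BJ)/def2-SVP in the gas phase, in electronic energy, above the complex of the two partners.

How far have the bonds that form and break come at that point? At the transition state the several forming and breaking bonds stand, on average, at 29% of their change in bond order; under 40% counts as early and over 60% as late, so it is early; the per cent of the stretch measures something else, the place on the way. Which of the two bonds from O8 to the carbons of the double bond has come further there? At the transition state, C7-O8 is further along than C3-O8. And O8-O2, set against O8-H8? O8-O2 is further along than O8-H8 at the transition state.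

Do the bonds change together or one after the other? Along the path C3-O8 lags behind C7-O8, and along the path O8-H8 lags behind O8-O2. For H8, along the path H8-O5 and O8-H8 change together. As for the profile, the path has a single stage.

We return to O8 and the same four atoms: once 49% of the stretch of the path in which the bonds change lies behind, the electronic energy at B3LYP-D3(BJ)/def2-SVP in the gas phase has come to 19.1 kcal/mol above the complex of the two partners; C7-O8 measures 1.80 Å (bond order 0.53), C3-O8 measures 2.13 Å (0.33), H8-O5 measures 1.57 Å (0.19), O8-H8 measures 1.03 Å (0.68), O8-O2 measures 1.96 Å (0.35).

From the point at 49% of that stretch the energy has 73.0 kcal/mol yet to fall to the minimum at the product end of the path. For the whole step the calculation finds a -53.9 kcal/mol reaction energy at B3LYP-D3(BJ)/def2-SVP in the gas phase, in electronic energy, between the minima at the two ends of the path.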